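`COC(=O)[N-:2][N+:5](C)=[CH2:6].COC[C:9]#[CH:4]>>COC[C:9]1=[CH:4][N:2](C(=O)OC)[N:5](C)[CH2:6]1`

`COC(=O)[N-:2][N+:5](C)=[CH2:6].Fc1ccc([C:9]#[CH:4])cc1>>COC(=O)[N:2]1[N:5](C)[CH2:6][C:9](c2ccc(F)cc2)=[CH:4]1`

Read from left to right, both reactions drawn here are of one class: each is a 1,3-dipolar cycloaddition of an azomethine imine to an alkyne.

The single change between the two structures is the group on C9 of the alkyne: the methoxymethyl member bears a methoxymethyl group on that carbon, and the 4-fluorophenyl member bears a 4-fluorophenyl group. In the methoxymethyl member, a methylene carbon joins C9 to the ether oxygen, and that oxygen carries a methyl group. In the 4-fluorophenyl member, C9 is bonded directly to a benzene ring, and the fluorine stands on the ring carbon opposite the point of attachment. The other alkyne carbon, C4, carries a hydrogen in both members.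

The azomethine imine is the same molecule in both reactions. Its N5 has a positive formal charge and bears a methyl group, and it is double-bonded to the methylene carbon C6. It is also single-bonded to N2, which has a negative formal charge and bears a methyl ester group through the carbonyl carbon.

In both reactions, C6-C9 and N2-C4 form. C6-N5 drops to a single bond, and the triple bond C9-C4 drops to a double bond. The varied group therefore sits on an atom that gains a bond.

Each product is a neutral molecule containing a five-membered ring with two adjacent nitrogen atoms. The ring runs through N2, N5, C6, C9 and C4, and it keeps the varied group on C9.

The kind of energy and the medium stay the same throughout: electronic energy, in the gas phase; the geometries come from B3LYP-D3(BJ)/def2-SVP for both levels; two barriers that lie 1.0 kcal/mol or less apart count as too close to call; the two barriers have the same kind of zero: the separated molecules.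

At M06-2X/def2-TZVP the calculation gives 5.9 kcal/mol for the methoxymethyl member and 8.7 kcal/mol for the 4-fluorophenyl member: the two lie 2.8 kcal/mol apart, and the methoxymethyl member has the lower barrier.

At ωB97M-V/def2-TZVP the barrier is 4.9 kcal/mol for the methoxymethyl member and 7.4 kcal/mol for the 4-fluorophenyl member; the gap is 2.5 kcal/mol, and the lower barrier is the methoxymethyl member's.

From M06-2X/def2-TZVP to ωB97M-V/def2-TZVP the methoxymethyl member's barrier moves by -1.0 kcal/mol and the 4-fluorophenyl member's by -1.3 kcal/mol; with its sign, as the 4-fluorophenyl member's barrier less the methoxymethyl member's, the gap reads +2.8 kcal/mol and then +2.5 kcal/mol: a move of 0.3 kcal/mol.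

With 259 pairs of 252 reactions of this class counted, the median size of a barrier's move is 1.0 kcal/mol, that of a gap's move 0.2 kcal/mol; 0.4 kcal/mol or less is the move of eight gaps in ten; of the 197 pairs whose gap is called at M06-2X/def2-TZVP, the order at ωB97M-V/def2-TZVP is the same in 196, the reverse in none and too close to call in 1; the class's count takes in this pair too.

Where a further pair of the class comes in, carry the gap over from M06-2X/def2-TZVP to ωB97M-V/def2-TZVP unchanged and allow 0.4 kcal/mol, which covers eight cases of ten; a single barrier is another matter: its median move, 1.0 kcal/mol, is at least twice the gap's, 0.2 kcal/mol; these numbers are on the change of level alone, not on how true either level is.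

Here the gap moves by 0.3 kcal/mol, which is within the allowance of 0.4 kcal/mol; the methoxymethyl member has the lower barrier at M06-2X/def2-TZVP and at ωB97M-V/def2-TZVP alike: the order holds.

How often such an estimate holds was counted on some computed cases of the class; for further cases it may hold less often.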